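The bonds to be made and broken can be read off the labelled reaction, atom by atom: `[CH3:3][OH:5].COC[C:2](c1ccccn1)=[O:7]>>[CH2:3]=[O:5].COC[C@H:2](c1ccccn1)[OH:7]`. As drawn, from left to right, this step is an uncatalysed transfer of two hydrogens from an alcohol to a carbonyl group. The alcohol is methanol: C3 carries O5 and three hydrogens, among them H3, and O5 carries H5. The carbonyl partner is a ketone, with its carbonyl carbon C2 double-bonded to O7. C2 bears two further groups: a pyridine ring, attached through the ring carbon next to the nitrogen, and a methoxymethyl group, a methylene linked through an ether oxygen to a methyl group. Two bonds break, H3-C3 and O5-H5, both in methanol. Two bonds form, H3-C2 and H5-O7, both at the ketone's carbonyl group. C3-O5 rises to a double bond, and C2-O7 drops to a single bond. The products are formaldehyde, with two hydrogens left on C3, and a secondary alcohol, with the former H3 on C2 and the former H5 on O7, drawn as one enantiomer at the new stereocentre C2. The two barriers told here count from the separated molecules; in this class two molecules meet at the saddle point; all at B3LYP-D3(BJ)/def2-SVP in the gas phase, the geometries and harmonic frequencies too. A barrier with zero-point energy is the electronic barrier plus the change in the energy that vibrations retain at absolute zero. A correction of -2.7 kcal/mol leads from this step's barrier of 23.2 kcal/mol in electronic energy to 20.5 kcal/mol with zero-point energy. 131 steps of the class are counted: their median correction is -2.4 kcal/mol, and four of five run from -2.9 kcal/mol to -2.0 kcal/mol; this step's correction lies inside that range. A margin of 0.5 kcal/mol around the electronic barrier less 2.4 kcal/mol took in at least four in five of these steps: keep it for a further step. The rule's answer for this step is 20.8 kcal/mol, the calculated barrier 20.5 kcal/mol; they part by 0.3 kcal/mol: inside the margin. This step's electronic barrier is better taken from ωB97M-V/def2-TZVP, which on the same geometries gives 32.1 kcal/mol.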